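The question is which bonds change in the rearrangement `C[N:6]([CH2:3][CH:7]=[CH2:8])[C:1](C1CCC1)=[CH2:5]>>C/[N:6]=[C:1](\C1CCC1)[CH2:5][CH2:8][CH:7]=[CH2:3]`, and how high the barrier of this step stands. C5-C8 has to be made and N6-C3 has to be broken; these two are the bonds that appear and disappear, and the other four changes are changes of bond order.

Start with the reactant. N6 carries three carbon groups: a methyl group, the allyl group through its methylene carbon C3, and the alkene carbon C1. C1 bears the cyclobutyl ring, a four-membered ring, and is double-bonded to the methylene end C5. In the allyl group C3 is joined to the middle carbon C7, and C7 is double-bonded to the methylene end C8. The reactant is thus an enamine with an allyl group on its nitrogen.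

Walking along the chain from C5 through C1, N6, C3 and C7 to C8 passes six atoms, with a double bond at each end of the chain and the bond to be broken, N6-C3, in the middle. C5 and C8 are the two ends of this chain, so the new bond joins them. Moving the bonds round the chain gives the product. C5-C8 forms and N6-C3 breaks. C5-C1 drops to a single bond, and C1-N6 rises to a double bond. C7-C8 drops to a single bond, and C3-C7 rises to a double bond. All of this belongs to the same step.

The product is an imine: N6 keeps its methyl group and is double-bonded to C1, C1 keeps the cyclobutyl ring, and C5 now carries the chain of C8, C7 and C3, with C3 as the new methylene end. No bond of the cyclobutyl ring or of the methyl group changes. At the saddle point of this step C5, C1, N6, C3, C7 and C8 form a ring of six atoms, a chair.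

Each number in a solvent rests on single points at the gas-phase geometries, in electronic energy at B3LYP-D3(BJ)/def2-SVP, and is set against the gas phase; the barrier is counted from the minimum at the reactant end of the path; up to 0.5 kcal/mol counts as about the same. For this step the calculation finds a barrier of 35.4 kcal/mol in the gas phase. In acetonitrile the conductor-like model lowers the barrier by 0.4 kcal/mol and SMD lowers it by 0.5 kcal/mol: both count as about the same as in the gas phase. In toluene the conductor-like model lowers the barrier by 0.2 kcal/mol and SMD lowers it by 0.2 kcal/mol: both count as about the same as in the gas phase. Acetonitrile and toluene leave the barrier about where the other does, 0.2 kcal/mol apart, both in the conductor-like model. Charges are IAO charges. The labelled atoms are the nitrogen N6, the carbon C1 that bears the cyclobutyl ring, its methylene partner C5, and the allyl carbons C3, C7 and C8; at them C5-C8 forms, N6-C3 breaks, C5-C1 drops to a single bond, C7-C8 drops to a single bond, C1-N6 rises to a double bond and C3-C7 rises to a double bond. At the transition state the labelled atoms bear about as much charge, signs aside, as at the reactant end of the path. Of every 100 steps computed alike whose labelled atoms bear about as much charge, signs aside, at the transition state, acetonitrile in the conductor-like model lowers the barrier in 51, leaves it about the same in 33 and raises it in 16: this step is one of the 33 with about the same barrier; in SMD acetonitrile leaves this step's barrier about the same.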